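Notes on this one, for later. The forecaster saw the two structures, the bonds that change, the level, the medium and what was asked, and it saw no number of the calculation. The reaction as drawn is `c1ccc([C:4]#[N+:9][S-:7])cc1.CC(=O)OCC[C:6]#[CH:8]>>CC(=O)OCC[c:6]1[c:4](-c2ccccc2)[n:9][s:7][cH:8]1`.

The step drawn here, read from left to right, is a 1,3-dipolar cycloaddition of a nitrile sulfide to an alkyne.

Partner A is `[S-:7][N+:9]#[C:4]c1ccccc1`, which bears C4, S7 and N9, and partner B is `[CH:8]#[C:6]CCOC(C)=O`, which bears C6 and C8.

Reading the left side: C4 carries the phenyl ring and is triply bonded to N9, and N9 carries S7. N9 bears the positive formal charge and S7 the negative one. On the alkyne, C6 is the internal carbon and carries the chain that ends in the ester group, while C8 is the terminal carbon and carries hydrogen. Two bonds form, C4-C6 and S7-C8. The new ring of the product has five atoms.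

Now the forecast. The forecaster reasoned that closing the ring in one step would make the reaction strongly downhill, and that the saddle would therefore sit early with both forming bonds still long. The forecaster thought that the dipole would be unstable, so it expected an easy addition to the alkyne. It reasoned that the distant ester would give the alkyne no extra electronic push, and that the small chain would add no penalty. The phenyl on C4 should stabilise the dipole somewhat and should raise the barrier slightly. From these points it guessed a figure for the barrier. It reasoned that sulfur would be large and soft and would make an intrinsically long bond to carbon, so S7-C8 should be the looser of the two forming bonds. The forecaster thought that C4-C6 would be the tighter one, since two sp-hybridized carbons should overlap well. It guessed a separate distance for each of the two.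

Now the calculation, starting from the separate molecules. Partner A has the HOMO of partner A at -5.7 eV at B3LYP-D3(BJ)/def2-SVP and the LUMO of partner A at -1.9 eV at B3LYP-D3(BJ)/def2-SVP. Partner B has the HOMO of partner B at -7.5 eV at B3LYP-D3(BJ)/def2-SVP and the LUMO of partner B at 0.0 eV at B3LYP-D3(BJ)/def2-SVP. The gap from the HOMO of partner A to the LUMO of partner B at B3LYP-D3(BJ)/def2-SVP, 5.8 eV, is larger than the gap from the HOMO of partner B to the LUMO of partner A at B3LYP-D3(BJ)/def2-SVP, 5.5 eV.

On to the energies. The setting, unless another is named: electronic energy, ωB97M-V/def2-TZVP//B3LYP-D3(BJ)/def2-SVP, the gas phase, with a barrier measured from the separated molecules. Over the whole step there is a reaction energy that comes to -85.6 kcal/mol between the separate, relaxed molecules of the two sides, in electronic energy at ωB97M-V/def2-TZVP//B3LYP-D3(BJ)/def2-SVP in the gas phase. The climb to the saddle comes out as an 11.8 kcal/mol barrier above the separated molecules, in electronic energy at ωB97M-V/def2-TZVP//B3LYP-D3(BJ)/def2-SVP in the gas phase. The blind forecast of 10.0 kcal/mol for the barrier in electronic energy above the separated molecules at ωB97M-V/def2-TZVP//B3LYP-D3(BJ)/def2-SVP in the gas phase came out 1.8 kcal/mol too low, which counts as a hit.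

Next, the geometry of the saddle, which has a single imaginary frequency of 390i cm-1. The path runs in one stage. C4-C6 makes up 75% of the stretching of the two forming bonds in the imaginary mode, and S7-C8 makes up 25% of the stretching of the two forming bonds in the imaginary mode.

Taking the carbon-carbon bond of the new ring, the yardstick is a C4-C6 distance of 1.45 Å at the product end of the path. The optimised structure has a C4-C6 distance of 2.35 Å at the transition state. The forecast of 2.20 Å for C4-C6 came out 0.15 Å too short, which counts as a hit.

On the sulfur side the yardstick is an S7-C8 distance of 1.72 Å at the product end of the path. The optimised structure here has an S7-C8 distance of 2.63 Å at the transition state. The forecast of 2.55 Å for S7-C8 came out 0.08 Å too short, which counts as a hit.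

Then the electrons. Charges are IAO charges and bond orders are Wiberg bond orders in the IAO basis, at B3LYP-D3(BJ)/def2-SVP. Charges go atom by atom, each beside its own starting value. S7 has a charge of -0.11 e on S7 at the reactant end of the path, then a charge of 0.04 e on S7 at the transition state. Its partner atom C8 has a charge of -0.23 e on C8 at the reactant end of the path, then a charge of -0.21 e on C8 at the transition state. On the other side of the ring, C4 has a charge of 0.12 e on C4 at the reactant end of the path, then a charge of 0.10 e on C4 at the transition state. Its partner atom C6 has a charge of -0.04 e on C6 at the reactant end of the path, then a charge of -0.09 e on C6 at the transition state.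

Inside the two partners, the computed saddle has a bond order of 2.17 for C4-N9 and a bond order of 2.59 for C6-C8. Turning to the two new bonds, the bond order of C4-C6 at the transition state, 0.23, and that of S7-C8, 0.27, are about the same. C4-C6 has covered 19% of the way to its product bond order at the transition state, and S7-C8 has covered 22% of the way to its product bond order. On average the two forming bonds stand at 20% of their change in bond order. S7-C8 and C4-C6 are about equally far along at the transition state. The blind forecast that the transition state would be early holds: this is an early transition state.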